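Read as drawn, the diene `C[C:4]1=[CH:6]C[CH:5]=[CH:8]1` is a five-membered ring with a methyl group on C4, an internal carbon of the diene. Its double bonds join C4 to C6 and C8 to C5, and a single bond links C4 to C8. The methyl group therefore stands next to the terminus C6, whereas the terminus C5 is bonded to C8, which bears only hydrogen. A methylene group links the two termini and closes the ring. The aldehyde `C1COC([CH:3]=[O:2])O1` offers the carbonyl group C3-O2, and C3 bears a hydrogen and a five-membered cyclic acetal with two ring oxygens.

Two bonds form on every path, and the fork lies in which terminus takes C3. On the meta paths C6-C3 and C5-O2 form, as drawn in `C[C:4]1=[CH:6]C[CH:5]=[CH:8]1.C1COC([CH:3]=[O:2])O1>>C[C:4]1=[CH:8][C@@H:5]2C[C@H:6]1[C@H:3](C1OCCO1)[O:2]2`. On the para paths C5-C3 and C6-O2 form, as drawn in `C[C:4]1=[CH:6]C[CH:5]=[CH:8]1.C1COC([CH:3]=[O:2])O1>>C[C:4]1=[CH:8][C@H:5]2C[C@@H:6]1[O:2][C@@H:3]2C1OCCO1`. Each regiochemistry exists in an endo and an exo form, which gives the endo meta, exo para, exo meta and endo para paths. Throughout, C3-O2 drops to a single bond, C4-C8 rises to a double bond, and C6-C4 and C8-C5 drop to single bonds.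

The forecaster reasoned that the methyl group would enrich the neighbouring terminus C6 most strongly. It reasoned that the transition state would be governed by the match between C3 and that terminus. The meta paths should therefore have the lower barriers. The forecaster expected that the para paths would pay for a mismatch, with oxygen on C6 and carbon on the weaker C5. Between endo and exo, the acetal should gain a little from contact with the diene carbons in the endo arrangement. The forecaster judged that each endo path would lie slightly below its exo counterpart, and it expected the regiochemical split to be the larger one.

Unless something else is named, barriers are counted from the separated molecules and given in electronic energy, in the gas phase, at ωB97M-V/def2-TZVP//B3LYP-D3(BJ)/def2-SVP. As to the four barriers, the blind forecast that the barriers would rise in the order the endo meta path, the exo meta path, the endo para path and the exo para path holds as far as the calculation tells them apart: in rising order of the barrier in electronic energy above the separated molecules at ωB97M-V/def2-TZVP//B3LYP-D3(BJ)/def2-SVP in the gas phase: the endo meta path, 12.2 kcal/mol; the exo meta path, 13.4 kcal/mol, and the endo para path, 13.5 kcal/mol, about the same; the exo para path, 15.3 kcal/mol.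

The next question concerns the saddle points, where the reacting atoms form a ring of six atoms on each path. The bond orders are of Wiberg's kind, in the IAO basis and the charges are IAO charges, at B3LYP-D3(BJ)/def2-SVP. The two forming bonds stand at 1.91 Å for C6-C3 and 2.20 Å for C5-O2 at the transition state of the endo meta path; at the transition state of the endo meta path, C6-C3 is further along than C5-O2. The regioisomeric exo structure has 1.93 Å for C5-C3 and 2.19 Å for C6-O2 at the transition state of the exo para path; at the transition state of the exo para path, C5-C3 is further along than C6-O2. Returning to the atom pairing of the meta paths, the optimised geometry shows 1.91 Å for C6-C3 and 2.25 Å for C5-O2 at the transition state of the exo meta path; at the transition state of the exo meta path, C5-O2 is less advanced than C6-C3. The remaining structure has 1.90 Å for C5-C3 and 2.19 Å for C6-O2 at the transition state of the endo para path; at the transition state of the endo para path, C6-O2 is less advanced than C5-C3. Taken along the path, the transition state is central in all four paths.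

The carbonyl atoms carry C3 with a charge of 0.13 e at the transition state of the endo meta path and O2 with a charge of -0.51 e. The same two atoms appear as C3 with a charge of 0.12 e at the transition state of the exo para path and O2 with a charge of -0.51 e.

Within the meta pair, the barrier in electronic energy above the separated molecules at ωB97M-V/def2-TZVP//B3LYP-D3(BJ)/def2-SVP in the gas phase of the exo meta path lies 1.2 kcal/mol above that of the endo meta path. The endo meta path is favoured over the exo meta path, of the paths computed. Across the two regiochemistries, the barrier in electronic energy above the separated molecules at ωB97M-V/def2-TZVP//B3LYP-D3(BJ)/def2-SVP in the gas phase of the endo para path lies 1.3 kcal/mol above that of the endo meta path. The four paths span a range of 3.1 kcal/mol between the lowest and the highest value of the barrier in electronic energy above the separated molecules at ωB97M-V/def2-TZVP//B3LYP-D3(BJ)/def2-SVP in the gas phase in the series.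

The geometry calculation has its own energies too. Next comes a barrier of 7.1 kcal/mol in electronic energy above the separated molecules at B3LYP-D3(BJ)/def2-SVP in the gas phase on the endo meta path. Beside it stands a barrier of 8.4 kcal/mol in electronic energy above the separated molecules at B3LYP-D3(BJ)/def2-SVP in the gas phase on the exo meta path.

The products remain to be set out. The calculation gives a reaction energy of -17.7 kcal/mol in electronic energy between the separate, relaxed molecules of the two sides at ωB97M-V/def2-TZVP//B3LYP-D3(BJ)/def2-SVP in the gas phase on the endo meta path. Next comes a reaction energy of -17.6 kcal/mol in electronic energy between the separate, relaxed molecules of the two sides at ωB97M-V/def2-TZVP//B3LYP-D3(BJ)/def2-SVP in the gas phase on the exo para path. Then stands a reaction energy of -17.8 kcal/mol in electronic energy between the separate, relaxed molecules of the two sides at ωB97M-V/def2-TZVP//B3LYP-D3(BJ)/def2-SVP in the gas phase on the exo meta path. The set closes with a reaction energy of -16.7 kcal/mol in electronic energy between the separate, relaxed molecules of the two sides at ωB97M-V/def2-TZVP//B3LYP-D3(BJ)/def2-SVP in the gas phase on the endo para path.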